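`C[C:6]1=[CH:9][CH2:4][S:7](=O)(=O)[CH2:5][CH:2]=[C:3]1c1cc(F)cc(F)c1`

C4-S7 and C5-S7 are the two bonds that have to break in `C[C:6]1=[CH:9][CH2:4][S:7](=O)(=O)[CH2:5][CH:2]=[C:3]1c1cc(F)cc(F)c1>>C/[C:6]([CH:9]=[CH2:4])=[C:3](\c1cc(F)cc(F)c1)[CH:2]=[CH2:5].O=[S:7]=O`, and every carbon-carbon link of the product already stands in the reactant.

The step drawn here, read from left to right, is a cheletropic loss of sulfur dioxide from a 2,7-dihydrothiepine 1,1-dioxide to a hexa-1,3,5-triene whose middle double bond is cis along the chain.

In the triene that forms, the chain runs cis through the middle double bond, so the two other groups on that bond, one of them a methyl group, stand cis to each other; whether the bond is labelled E or Z depends only on the priority ranks of its groups.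

What does the reactant hold? Its seven-membered ring runs through C6, C9, C4, S7, C5, C2 and C3. The sulfur S7 carries two oxygens and stands between the methylene carbons C4 and C5.

What sits on the other ring carbons? C9 and C2 each bear one hydrogen. C6 bears the methyl group. C3 bears a phenyl ring with a fluorine at each of its two meta positions.

Where are the double bonds of the ring? C9-C6 is one of them and C3-C2 is the other. C6-C3 is the single bond that joins the two.

What is new in the products? The sulfur S7 departs with its two oxygens as `O=S=O`, and the seven-membered ring is gone. The carbon product is the open chain `[CH2:4]=[CH:9]/[C:6](C)=[C:3](\[CH:2]=[CH2:5])c1cc(F)cc(F)c1`. C4 and C5 are now its two methylene ends, each bonded to carbon alone. C4-C9 rises to a double bond, C2-C5 rises to a double bond, and C6-C3 rises to a double bond. C9-C6 drops to a single bond, and C3-C2 drops to a single bond.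

In this class one molecule passes through the saddle point; its barriers here are measured from the reactant at its lowest located minimum, at B3LYP-D3(BJ)/def2-SVP, gas phase, on that level's own geometries and harmonic frequencies.

A barrier with zero-point energy is the electronic barrier plus the change in the energy that vibrations retain at absolute zero.

This step's barrier: 23.2 kcal/mol in electronic energy, 20.2 kcal/mol with zero-point energy; the correction is -3.0 kcal/mol.

-2.7 kcal/mol is the median correction over 109 of the class's steps, and -3.0 kcal/mol to -2.5 kcal/mol holds four in five of them; the step told here lies at the lower end of that range.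

With only the electronic barrier of a further step in hand: take off 2.7 kcal/mol, keep 0.3 kcal/mol as margin; at least four of five counted steps lay inside.

23.2 kcal/mol less 2.7 kcal/mol leaves 20.5 kcal/mol; computed: 20.2 kcal/mol; the gap, 0.3 kcal/mol, lies inside the margin. This step's electronic barrier is better taken from ωB97M-V/def2-TZVP, which on the same geometries gives 40.2 kcal/mol.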